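Read the groups off the drawing before anything else: `CO[C:7]1=[C:2](OC)[C@H:4](OC)[C:5]1=O>>CO[C:7](/[C:2](OC)=[CH:4]\OC)=[C:5]=O`. On the left you have a four-membered ring of C7, C2, C4 and C5. What sits on those atoms? C7 and C2 each carry a methoxy group, and the ring's double bond joins them. C4 is the saturated ring carbon: it bears one hydrogen and a third methoxy group, and it is a stereocentre as drawn. C5 is the carbonyl carbon, with its oxygen outside the ring, and it stands between C4 and C7. You are looking at a cyclobutenone with three methoxy groups.

Now, which bond has to go? Look at the right side. The carbons there form an open chain, C4, C2, C7, C5, so the ring is gone and C5-C4 breaks. What becomes of C5? It ends as the central carbon of a ketene, with its oxygen on one side and C7 on the other, and C5-C7 rises to a double bond. At the far end of the chain, C2-C4 rises to a double bond, and C7-C2 drops to a single bond. Every methoxy group stays on its carbon, and nothing joins or leaves the molecule: the two sides are isomers. C4 is a stereocentre no more; it is now an alkene carbon with its hydrogen and its methoxy group, and the drawing fixes the geometry of that new double bond. What does this ring opening cost?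

No structure was relaxed in a solvent: each number there rests on single points at the gas-phase geometries and is set against the gas phase; energies are electronic, at B3LYP-D3(BJ)/def2-SVP, the barrier counted from the minimum at the reactant end of the path; 0.5 kcal/mol or less counts as about the same. The calculation gives the ring opening a barrier of 32.8 kcal/mol in the gas phase. With the conductor-like model, acetonitrile raises the barrier by 1.5 kcal/mol; toluene raises it by 0.9 kcal/mol. With SMD, acetonitrile raises the barrier by 1.8 kcal/mol; toluene raises it by 1.2 kcal/mol. For each solvent the two continuum models, the conductor-like one and SMD, give barriers within 0.5 kcal/mol of each other. Charges are IAO charges. The labelled atoms are C7, C2, C4 and C5, the carbons of the ring as drawn: C5-C4 breaks, C5-C7 and C2-C4 rise to double bonds, and C7-C2 drops to a single bond. The labelled atoms bear about as much charge, whatever its sign, at the transition state as at the reactant end of the path. Take 100 steps computed alike whose labelled atoms bear about as much charge, signs aside, at the transition state: acetonitrile in the conductor-like model lowers the barrier in 51 of them, leaves it about the same in 33 and raises it in 16; this step is among the 16 with the higher barrier; in SMD acetonitrile raises this step's barrier.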